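Start with the groups on the reacting atoms, and read them straight off this reaction: `Clc1ccc([C:6]#[N+:8][S-:1])cc1.CCO[C:3]#[CH:7]>>CCO[c:3]1[s:1][n:8][c:6](-c2ccc(Cl)cc2)[cH:7]1`. What sits on C6? A phenyl ring with a chlorine para to C6, and on its other side N8, joined to C6 by a triple bond. N8 carries a formal plus charge and is bonded to S1, which carries a formal minus charge and bears nothing else. So you have a chain of three atoms, C6, N8 and S1, with the aryl group on its carbon end and a bare sulfur on its other end.

And the other molecule? C3 and C7 are joined by a triple bond. C3 carries the ethoxy oxygen and C7 carries one hydrogen, so the two ends of that triple bond are different.

Now, what must happen to reach the right-hand side? The product holds a five-membered ring of one sulfur, one nitrogen and three carbons. Walk round it: S1 is bonded to N8, N8 to C6, C6 to C7, C7 to C3, and C3 back to S1. Which of those links are new? Two bonds form in the same step, C6-C7 and S1-C3. Which way round do the ends meet? The ethoxy-bearing C3 ends up on sulfur, and the hydrogen-bearing C7 ends up on the carbon with the aryl group. C6-N8 and C7-C3, each triple as drawn, become bonds of the ring. The formal charges on N8 and S1 are absent from the product as drawn.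

How high is the barrier for this step?

Each number in a solvent rests on single points at the gas-phase geometries, in electronic energy at B3LYP-D3(BJ)/def2-SVP, and is set against the gas phase; the barrier is counted from the complex of the two partners; up to 0.5 kcal/mol counts as about the same. The calculation gives the step a barrier of 11.2 kcal/mol in the gas phase. C3 keeps its ethoxy group and C7 its hydrogen throughout the step. With the conductor-like model, acetonitrile raises the barrier by 0.5 kcal/mol; toluene raises it by 0.3 kcal/mol: both count as about the same as in the gas phase. With SMD, acetonitrile raises the barrier by 0.7 kcal/mol; toluene raises it by 0.5 kcal/mol: the second counts as about the same as in the gas phase. For each solvent the two continuum models, the conductor-like one and SMD, give barriers within 0.5 kcal/mol of each other. The chlorine stands on the phenyl ring and is bonded to none of the reacting atoms. The charges are IAO charges. The labelled atoms are, as drawn, S1, N8 and C6 of the one molecule and C3 and C7 of the other: C6-C7 and S1-C3 form, and C6-N8 and C7-C3 go from triple bonds to ring bonds. Signs aside, the labelled atoms bear 0.11 e more charge at the transition state than at the reactant end of the path. Take 100 steps computed alike whose labelled atoms bear over 0.10 e more charge, signs aside, at the transition state: acetonitrile in the conductor-like model lowers the barrier in 62 of them, leaves it about the same in 21 and raises it in 17; this step is among the 21 with about the same barrier; in SMD acetonitrile raises this step's barrier.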